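Two carbon-carbon bonds have to be made in `CO[C:3]1=[CH:1]C[CH:4]=[CH:5]1.N#C[C:2]#[CH:6]>>CO[C:3]1=[CH:5][C@H:4]2C[C@@H:1]1[CH:6]=[C:2]2C#N`: C1-C6 and C4-C2. As drawn, from left to right, this step is a Diels-Alder reaction with an alkyne as the dienophile.

Nothing is broken outright; the other four changes are changes of bond order. The diene is `CO[C:3]1=[CH:1]C[CH:4]=[CH:5]1`, a five-membered carbon ring with two double bonds, C1-C3 and C5-C4, joined through the single bond C3-C5. The fifth ring atom is an unlabelled methylene carbon, and it links C1 to C4, so the two ends of the diene are tied to each other by that one carbon. C1, C4 and C5 each carry one hydrogen. C3 carries the methoxy group, so that group stands on an inner carbon of the diene, bonded to both C1 and C5.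

The alkyne is `[CH:6]#[C:2]C#N`, and its triple bond is C6-C2. C6 is the terminal carbon and bears a hydrogen; C2 bears the cyano group. As drawn, the hydrogen-bearing end, C6, is joined to C1, the diene end bonded to the methoxy-bearing carbon. The cyano-bearing end, C2, is joined to C4, the diene end bonded to C5.

C1-C3 drops to a single bond, and so does C5-C4. C3-C5 rises to a double bond. C6-C2 goes from a triple bond to a double bond.

The product, `CO[C:3]1=[CH:5][C@H:4]2C[C@@H:1]1[CH:6]=[C:2]2C#N`, is bicyclic. C1 and C4 are now its two bridgeheads, each with its hydrogen, and three bridges span them: the methylene carbon, the new double bond C3-C5 with the methoxy group on C3, and the double bond C6-C2 with the cyano group on C2.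

Counted from the separated molecules; in this class two molecules meet at the saddle point; all at B3LYP-D3(BJ)/def2-SVP, geometries and harmonic frequencies too, as ideal gases at 298.15 K and 1 atm each. The Gibbs free energy of activation is the electronic barrier plus the changes in zero-point energy and thermal enthalpy, plus the entropy term, which is minus the temperature times the change in entropy. This reaction's barrier: 9.2 kcal/mol in electronic energy, 20.9 kcal/mol in free energy; the correction is +11.7 kcal/mol. The entropy term alone comes to +11.1 kcal/mol: at the saddle point two molecules move as one unit, and free motion has turned into vibration. 78 reactions of the class are counted: their median correction is +12.2 kcal/mol, and four of five run from +11.3 kcal/mol to +12.6 kcal/mol; here it lies inside that range. For a further reaction of the class: its electronic barrier plus 12.2 kcal/mol, margin 0.9 kcal/mol: enough in at least four of five counted reactions. Here: 9.2 kcal/mol plus 12.2 kcal/mol makes 21.4 kcal/mol, against 20.9 kcal/mol computed: 0.5 kcal/mol apart, inside the margin. This step's electronic barrier is better taken from ωB97M-V/def2-TZVP, which on the same geometries gives 16.3 kcal/mol.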